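Start with what sits around the reacting atoms in this step, `C/N=[C:8](/C)[C:5](=[C:3](C)C)[NH2:9]>>C/N=[C:8](/C)[C:3](C)(C)[C-:5]=[NH2+:9]`: C3 carries two methyl groups, C5 carries the amino group with N9, and C8 carries a methyl group and a double bond to a nitrogen that bears its own methyl group. A carbon-carbon bond forms, a carbon-carbon bond breaks, a carbon-nitrogen single bond becomes a double bond and a carbon-carbon double bond becomes a single bond: this pattern the step shares with the other members of its class, steps that start from one molecule, all from a public data set, all recomputed at one level. Membership goes by the changing bonds and by which of them share an atom, not by what else the molecule bears; the largest member has 10 non-hydrogen atoms.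

Where do you find those four bonds in this molecule? Read the reactant from C5, which has three neighbours: N9 and C8 by single bonds, and C3 by a double bond. The molecule as drawn has no ring. Which bond forms? C8-C3 forms, between the carbon of the imine and the other end of the carbon-carbon double bond. Which bond breaks? C5-C8 breaks. C5-N9 rises to a double bond, and C5-C3 drops to a single bond. At the saddle point, C3, C5 and C8 form a ring of three atoms, and N9 lies outside it. What is new in the product? C3 now has four carbon neighbours: its two methyl groups, C5 and C8. C5 has two neighbours, C3 and N9, and a formal negative charge. N9 bears two hydrogens and a formal positive charge. Does the product carry a net charge? No: the two formal charges stand on neighbouring atoms and cancel.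

B3LYP-D3(BJ)/def2-SVP for energies, geometries and harmonic frequencies alike, an ideal gas at 298.15 K and 1 atm; in this class one molecule passes through the saddle point, and barriers count from the minimum at the reactant end of the path. To the electronic barrier are added the changes in zero-point energy and thermal enthalpy and the entropy term, which is minus the temperature times the change in entropy. +1.8 kcal/mol: that is the correction of this step, whose barrier is 63.7 kcal/mol in electronic energy and 65.5 kcal/mol in free energy. 110 steps counted for the class: a median correction of -1.6 kcal/mol, four in five between -2.5 kcal/mol and -0.8 kcal/mol; this step's correction lies over that range. With only the electronic barrier of a further step in hand: take off 1.6 kcal/mol, keep 0.9 kcal/mol as margin; at least four of five counted steps lay inside. Tried on this step: 63.7 kcal/mol with 1.6 kcal/mol taken off comes to 62.1 kcal/mol; the calculation gives 65.5 kcal/mol: 3.4 kcal/mol off, outside the margin.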